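What could the forecaster see, and what could it not? The reaction as drawn lay open to it: `C[CH:2]=[CH2:7].CC(C)[C:8](=[O:5])[O:9][OH:3]>>C[C@H:2]1[CH2:7][O:3]1.CC(C)[C:8]([OH:5])=[O:9]`. The level and the medium lay open too, and every number of the calculation stayed hidden.

The step drawn here, read from left to right, is an epoxidation of an alkene by a peracid (the Prilezhaev reaction). Partner A is `[CH2:7]=[CH:2]C`, which bears C2 and C7, and partner B is `CC(C)[C:8](=[O:5])[O:9][OH:3]`, which bears O3, O5, C8, O9 and H3. The drawing itself settles which bonds change: C7-O3, C2-O3 and H3-O5 form, while O3-H3 and O3-O9 break. O3 ends up bridging C2 and C7, and H3 ends up on O5.

What can be reasoned from this much? The forecaster reasoned that the methyl group on C2 would make partner A a modestly better nucleophile than the unsubstituted alkene. It judged that the isopropyl group of partner B would neither activate nor deactivate the peroxide much. The forecaster expected a barrier only a little below that of an unactivated alkene. The forecaster pictured the alkene still nearly intact and O3 sitting far above the pi system. It expected C7-O3 to be long at the saddle point. It expected O3-O9 to be stretched but far from broken. The forecaster concluded that the transition state would be early because the forming bonds should be long and the breaking bond only moderately stretched.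

Now the test, and a convention has to stand before any energy: unless the sentence names something else, read every energy as electronic energy at ωB97M-V/def2-TZVP on geometries from B3LYP-D3(BJ)/def2-SVP in the gas phase and every barrier as measured from the complex of the two partners.

How high is the climb, and does the answer hang on one functional? Keeping the structures of the saddle point and of the minima on both sides as B3LYP-D3(BJ)/def2-SVP gave them, the barrier in electronic energy above the complex of the two partners in the gas phase is 19.3 kcal/mol at B3LYP-D3(BJ)/def2-SVP, 32.1 kcal/mol at M06-2X/6-31G(d), 32.4 kcal/mol at M06-2X/def2-TZVP, 28.3 kcal/mol at ωB97X-D/def2-SVP and 28.3 kcal/mol at ωB97M-V/def2-TZVP. The blind forecast of 16.0 kcal/mol for the barrier in electronic energy above the complex of the two partners at ωB97M-V/def2-TZVP//B3LYP-D3(BJ)/def2-SVP in the gas phase proved 12.3 kcal/mol too low.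

What has to be paid for on the way up? The electronic distortion energy of partner B at B3LYP-D3(BJ)/def2-SVP in the gas phase, 27.8 kcal/mol, is larger than that of partner A, 1.2 kcal/mol. Against that stands an electronic interaction energy of -16.0 kcal/mol between the two distorted partners at the transition state at B3LYP-D3(BJ)/def2-SVP in the gas phase. The other end of the path holds a reaction energy of -53.5 kcal/mol in electronic energy between the minima at the two ends of the path at ωB97M-V/def2-TZVP//B3LYP-D3(BJ)/def2-SVP in the gas phase.

Next, the geometry of the saddle point, beginning with the oxygen and the methylene end. The optimised structure has C7-O3 measuring 2.05 Å at the transition state. The forecast of 2.00 Å for C7-O3 proved 0.05 Å too short, which counts as a hit. What of the other alkene carbon? C7-O3 at the transition state, 2.05 Å, and C2-O3, 2.07 Å, are about the same.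

The peroxide link needs two numbers, one from each place on the path: the calculation has O3-O9 measuring 1.43 Å at the reactant end of the path and, at the saddle point, O3-O9 measuring 1.86 Å at the transition state. The forecast of 1.85 Å for O3-O9 proved 0.01 Å too short, which counts as a hit.

The electrons come next, and a definition belongs here: the bond orders are of Wiberg's kind, in the IAO basis and the charges are IAO charges, at B3LYP-D3(BJ)/def2-SVP.

Which way can charge flow between the partners? The gap from the HOMO of partner A to the LUMO of partner B at B3LYP-D3(BJ)/def2-SVP, 6.7 eV, is smaller than the gap from the HOMO of partner B to the LUMO of partner A at B3LYP-D3(BJ)/def2-SVP, 8.2 eV. How much has crossed at the saddle point? Partner A has given up 0.33 e of charge at the transition state, and partner B has taken up 0.33 e of charge at the transition state.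

Do the bonds change in separate stages? Along the path the bonds change in one stage. How far has each one come, then? For the oxygen and the alkene carbons, C7-O3 stands at 36% of its change in bond order at the transition state, and C2-O3 stands at 33% of its change in bond order. For the peroxide link, O3-O9 stands at 48% of its change in bond order. The proton's two bonds remain to be asked about: H3-O5 stands at 17% of its change in bond order, and O3-H3 stands at 12% of its change in bond order. Over the whole set, the several forming and breaking bonds have made 29% of their change in bond order on average. The blind forecast that the transition state would be early holds: this is an early transition state.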